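On seeing `[N-:5]=[N+:6]=[O:3].COC(=O)O[C:8]1=[CH:2]CCCC1>>COC(=O)O[C@@:8]12CCCC[C@@H:2]1[N:5]=[N:6][O:3]2`, the forecaster reasoned that the triatomic molecule on the left would be a very reluctant reaction partner. As drawn, from left to right, this step is a 1,3-dipolar cycloaddition of nitrous oxide to an alkene. Partner A is `[N-:5]=[N+:6]=[O:3]`, which bears O3, N5 and N6, and partner B is `COC(=O)O[C:8]1=[CH:2]CCCC1`, which bears C2 and C8. The double bond of partner B joins C8 and C2; the carbonate group is attached to C8 through an oxygen atom, and C2 carries a hydrogen. O3-C8 forms and N5-C2 forms, while C8-C2 drops to a single bond and O3-N6 drops to a single bond. The drawn product has a five-membered ring with two nitrogen atoms and one oxygen atom, fused to the six-membered carbon ring.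

The forecaster pictured partner A as a strongly stabilised linear molecule that would gain little from the new bonds until the ring was well formed. It reasoned that the carbonate oxygen should push density onto C2 and that this should lower the barrier compared with a bare alkene. The forecaster concluded that the inertness of the dipole would still weigh heavily on the barrier. The forecaster expected N5-C2 to carry the charge transfer and to be the more advanced contact. O3-C8 was expected to trail, since C8 should be the more substituted carbon and should stabilise the developing positive charge. The forecaster reasoned that the oxygen would have no need to close until later. The forecaster judged that the step should be reasonably exothermic and that the dipole should be poorly prepared for bending. It concluded that the transition state would be central.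

The geometry comes first. The optimised transition state has N5-C2 measuring 1.96 Å at the transition state. The forecast of 2.05 Å for N5-C2 is 0.09 Å longer than the calculated value and counts as a hit. The finished ring has N5-C2 measuring 1.47 Å at the product end of the path. The oxygen end of the same transition state shows O3-C8 measuring 2.15 Å at the transition state. For this contact, the forecast of 2.45 Å for O3-C8 is 0.30 Å longer than the calculated value. The finished ring has O3-C8 measuring 1.41 Å at the product end of the path.

How far each bond has come is the next question. The charges are IAO charges and the bond orders are of Wiberg's kind, in the IAO basis, at B3LYP-D3(BJ)/def2-SVP. The bond order of O3-C8 at the transition state, 0.29, is smaller than that of N5-C2, 0.47. The bonds already present in the partners carry a bond order of 1.38 for O3-N6 at the transition state, a bond order of 1.40 for C8-C2 and a bond order of 2.06 for N5-N6. O3-C8 stands at 30% of its change in bond order, and N5-C2 stands at 48% of its change in bond order. The forming pair shows a synchronicity of 0.76 at the transition state. The two forming bonds have made 39% of their change in bond order on average at the transition state. The blind forecast that the transition state would be central does not hold: the saddle point is early. The path has a single stage, and along the path N5-C2 changes before O3-C8.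

The frontier orbitals are a further point of the calculation. Among them, partner B offers the HOMO of partner B at -6.4 eV at B3LYP-D3(BJ)/def2-SVP and partner A offers the LUMO of partner A at -0.5 eV at B3LYP-D3(BJ)/def2-SVP. The gap from the HOMO of partner B to the LUMO of partner A at B3LYP-D3(BJ)/def2-SVP, 5.9 eV, is smaller than the gap from the HOMO of partner A to the LUMO of partner B at B3LYP-D3(BJ)/def2-SVP, 9.6 eV.

The energies come next. Unless something else is named, an energy here is an electronic energy at ωB97M-V/def2-TZVP on geometries from B3LYP-D3(BJ)/def2-SVP in the gas phase and a barrier is counted from the complex of the two partners. Between reactant and product, the calculation finds a reaction energy of -11.9 kcal/mol between the minima at the two ends of the path, in electronic energy at ωB97M-V/def2-TZVP//B3LYP-D3(BJ)/def2-SVP in the gas phase. The climb can be split into the cost of deforming each partner and the attraction between them. The 37.1 kcal/mol of electronic energy to distort partner A, the 13.1 kcal/mol of electronic energy to distort partner B and the electronic interaction energy of -25.3 kcal/mol between them add up to the barrier of 24.9 kcal/mol in electronic energy above the separated molecules at B3LYP-D3(BJ)/def2-SVP in the gas phase. The closing figure for the climb is a 35.1 kcal/mol barrier above the complex of the two partners, in electronic energy at ωB97M-V/def2-TZVP//B3LYP-D3(BJ)/def2-SVP in the gas phase. The blind forecast of 25.0 kcal/mol for the barrier in electronic energy above the complex of the two partners at ωB97M-V/def2-TZVP//B3LYP-D3(BJ)/def2-SVP in the gas phase lies 10.1 kcal/mol under the calculated value.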